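Exam question: follow the step `COC1(OC)C[C:5]([C:2](=[O:1])[O-:6])([N+:10](=[O:9])[O-:3])C1>>COC1(OC)C[C:5](=[N+:10]([O-:9])[O-:3])C1.[C:2](=[O:1])=[O:6]` from its reactant end to its product end and give its barrier.

C5 is the reacting ring carbon, and it carries four groups: the carboxylate carbon C2 with its oxygens O1 and O6, the nitrogen N10 of the nitro group with its oxygens O9 and O3, and two methylene carbons of the ring. The ring is four-membered. Its carbon opposite the nitro-bearing centre bears two methoxy groups. On the right of the arrow stand two species: carbon dioxide, built from C2, O1 and O6, and the ring with C5 doubly bonded to N10, which still holds O9 and O3.

The step drawn here, read from left to right, is a loss of carbon dioxide from a nitroacetate anion.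

One bond is drawn as breaking, C2-C5, and none is drawn as forming. In the drawing O6-C2 rises to a double bond, C5-N10 rises to a double bond, and N10-O9 drops to a single bond.

The level is B3LYP-D3(BJ)/ma-def2-SVP (with p functions on hydrogen) in a conductor-like polarizable continuum model of water, the energies are given in electronic energy and a barrier is counted from the minimum at the reactant end of the path, unless something else is named; the geometries were optimised in that medium too. By bond order is meant the Wiberg bond order in the IAO basis. The path runs in one stage.

Take C2-C5, the bond that is drawn as breaking. At which point of the stretch is it half changed? C2-C5 is half changed at 48% of the stretch of the path in which the bonds change. Stay with C2-C5, the link between the carboxylate carbon and the ring. In the calculation, 49% into the stretch of the path in which the bonds change, the electronic energy at B3LYP-D3(BJ)/ma-def2-SVP (with p functions on hydrogen) in a conductor-like polarizable continuum model of water stands at 13.1 kcal/mol above the minimum at the reactant end of the path; C2-C5 is 2.08 Å long (bond order 0.42).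

Where does the transition state lie? The transition state is reached at 71% of the stretch of the path in which the bonds change. How far has the bond change come there? Judged by how far the bond change has come at the transition state, 78% (under 40% early, over 60% late), the transition state is late; the per cent of the stretch says where it lies on the way, which is another measure.

How high is the barrier? The climb comes out as a barrier of 15.4 kcal/mol at B3LYP-D3(BJ)/ma-def2-SVP (with p functions on hydrogen) in a conductor-like polarizable continuum model of water, in electronic energy, above the minimum at the reactant end of the path. Beside it stands a barrier of 19.5 kcal/mol at ωB97M-V/def2-TZVP//B3LYP-D3(BJ)/ma-def2-SVP (with p functions on hydrogen) in a conductor-like polarizable continuum model of water, in electronic energy, above the minimum at the reactant end of the path.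

How long is C2-C5 on the far side of the barrier? On the computed path, 96% into the stretch of the path in which the bonds change, the electronic energy at B3LYP-D3(BJ)/ma-def2-SVP (with p functions on hydrogen) in a conductor-like polarizable continuum model of water stands at 13.9 kcal/mol above the minimum at the reactant end of the path; C2-C5 is 2.58 Å long (bond order 0.06). The point at 96% of that stretch is not the path's end: its energy stands 3.0 kcal/mol above the minimum at the product end of the path. The calculation gives a reaction energy of 10.9 kcal/mol at B3LYP-D3(BJ)/ma-def2-SVP (with p functions on hydrogen) in a conductor-like polarizable continuum model of water, in electronic energy, between the minima at the two ends of the path.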